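`C=C(c1ccc(C(F)(F)F)cc1)/[CH:2]=[CH:9]\[CH:4]=[CH:8]/[CH3:7]>>C=C(c1ccc(C(F)(F)F)cc1)[CH2:2]/[CH:9]=[CH:4]\[CH:8]=[CH2:7]`

`C=C(c1ccccc1F)/[CH:2]=[CH:9]\[CH:4]=[CH:8]/[CH3:7]>>C=C(c1ccccc1F)[CH2:2]/[CH:9]=[CH:4]\[CH:8]=[CH2:7]`

Taken from left to right as drawn, each of the two reactions is a [1,5]-sigmatropic hydrogen shift.

The single change between the two structures lies in the aryl ring: the 4-(trifluoromethyl)phenyl member carries a phenyl ring with a trifluoromethyl group para to its point of attachment, and the 2-fluorophenyl member carries a phenyl ring with a fluorine atom ortho to that point. The left-hand side of each reaction is an open-chain triene whose chain runs from a terminal methylene through the aryl-bearing carbon to C2, then through C9, C4 and C8, and ends in the methyl carbon C7, which carries H7. The right-hand side is a triene on the same carbon skeleton, in which C2 is a methylene carbon carrying the former H7 and C7 is a terminal methylene. For both members, the bond C2-H7 forms and the bond C7-H7 breaks. C7-C8 rises to a double bond, and C4-C9 rises to a double bond. C8-C4 drops to a single bond, and C9-C2 drops to a single bond. On each side of both reactions, the aryl ring stands on the unlabelled carbon bonded to C2, which places the ring next to an atom whose bonds change. The trifluoromethyl group and the fluorine atom stand on that ring, further off from C2.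

Right-hand side less left-hand side, taken between the reactant and the product, each at its lowest located minimum: that is either member's reaction energy; reaction energies are ranked with their signs, the more negative being the lower, and not ranked at 1.0 kcal/mol or less apart; the structures of reactants and products were optimised once, at B3LYP-D3(BJ)/def2-SVP, and both levels use them; neither the kind of energy nor the medium changes: each number is an electronic reaction energy in the gas phase. The 4-(trifluoromethyl)phenyl member's reaction energy at M06-2X/def2-TZVP amounts to 3.0 kcal/mol, the 2-fluorophenyl member's to 2.1 kcal/mol; neither is named as the lower, since 0.9 kcal/mol is too close to call. At ωB97M-V/def2-TZVP the 4-(trifluoromethyl)phenyl member shows a reaction energy of 2.5 kcal/mol, the 2-fluorophenyl member one of 1.3 kcal/mol; the 2-fluorophenyl member's reaction energy is the lower of the two, by 1.2 kcal/mol. On paper, the 2-fluorophenyl member's reaction forwards and the 4-(trifluoromethyl)phenyl member's backwards add up to an exchange, whose energy is the 2-fluorophenyl member's reaction energy less the 4-(trifluoromethyl)phenyl member's. As the level changes, the 4-(trifluoromethyl)phenyl member's reaction energy shifts by -0.5 kcal/mol, the 2-fluorophenyl member's by -0.8 kcal/mol; that takes the difference from -0.9 kcal/mol to -1.2 kcal/mol: a change of 0.3 kcal/mol. In this class, where 146 pairs of 105 reactions are counted, the median sizes are 0.6 kcal/mol for the shift of a reaction energy and 0.2 kcal/mol for the change of a difference; in eight pairs out of ten the change stays at 0.6 kcal/mol or less; ranking is possible at M06-2X/def2-TZVP for 65 pairs: at ωB97M-V/def2-TZVP the ranking comes out the same in 63, opposite in none, too close to call in 2; the pairs counted for the class include this pair. Given a further pair from this class, the difference at M06-2X/def2-TZVP serves as the estimate at ωB97M-V/def2-TZVP, to within 0.6 kcal/mol eight times out of ten; in 63 of the 65 ranked pairs the lower member stays the same; one reaction energy alone shifts by 0.6 kcal/mol in the median, at least double the 0.2 kcal/mol of a difference; agreement between the two settings is counted; the accuracy of either level is a separate matter. The rule, applied to this pair, misses by 0.3 kcal/mol, within the 0.6 kcal/mol allowed; at M06-2X/def2-TZVP no lower member can be named, while at ωB97M-V/def2-TZVP the 2-fluorophenyl member lies lower.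

How often such an estimate holds was counted on some computed cases of the class; for further cases it may hold less often.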